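How far along its path does the saddle point of this step lie, and does the step stand with the others of its class?

Start with what the drawing shows at the atoms that react: `O=[S@:8]1[CH2:1][CH:3]=[CH:7][C@H:9](c2ccc(Cl)cc2)[O:4]1>>O=[S:8]=[O:4].Clc1ccc(/[CH:9]=[CH:7]\[CH:3]=[CH2:1])cc1`. C9 carries a phenyl ring with chlorine in the para position, along with one hydrogen, and it is bonded to O4 and to C7. C1 is a methylene end with two hydrogens, bonded to S8 and to C3. S8 bears one further oxygen, doubly bonded and outside the ring, and it is joined to O4 by a single bond. C3 and C7 each carry one hydrogen and share the one carbon-carbon double bond of the molecule on the left. The aryl group is the one substituent on the carbon chain, and it stands on the carbon that holds O4, while the methylene end holds the sulfur. Both S8 and C9 are drawn as stereocentres.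

The molecule on the left is a six-membered ring of S8, C1, C3, C7, C9 and O4. On the right stand two molecules: sulfur dioxide, made of S8, O4 and the further oxygen, and an open chain of the four carbons C1, C3, C7 and C9, with the aryl group still on C9.

The step drawn here, read from left to right, is a retro-hetero-Diels-Alder loss of sulfur dioxide from a sultine to a diene.

Now go round the ring bond by bond. Two bonds break: C1-S8 at the methylene end and C9-O4 at the carbon with the aryl group. S8 leaves with both of its oxygens, and O4-S8 rises to a double bond. In the carbon chain, C1-C3 rises to a double bond, C7-C9 rises to a double bond, and C3-C7 drops to a single bond. The chain therefore ends up with its two double bonds at its two ends. No bond to the aryl group changes as drawn, and no hydrogen moves. In the calculation the reacting atoms form a ring of six atoms at the saddle point, and its shape is endo.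

How far a bond has come means the share that it has made of its change in Wiberg bond order between the path's two ends; energies are electronic, at B3LYP-D3(BJ)/def2-SVP, in the gas phase, counted from the minimum at the reactant end of the path. The barrier comes to 20.0 kcal/mol, the reaction energy to +8.0 kcal/mol. At the saddle point C1-S8 measures 2.22 Å (bond order 0.44) and C9-O4 measures 2.01 Å (bond order 0.36). There the two breaking bonds have come 56% of their way on the mean; in its class, 276 steps computed alike, the median is 55% and eight of ten lie between 53% and 57%: this step lies at the upper edge of that span, within a point of its end. These steps split at their median reaction energy, +7.3 kcal/mol: the less uphill half has its saddle points at a median of 54%, the other half at 56%: in this class the bonds have come less far at the saddle points of the less uphill steps; this step is of the more uphill half. Three classes computed alike, in the order of their median reaction energies, each with that median and with the median of how far the bonds have come at its saddle points: 42 steps of the kind a 1,3-dipolar cycloaddition of a nitrile imine to an imine: -52.4 kcal/mol, 21%; 407 steps of the kind a 1,3-dipolar cycloaddition of a nitrone to an alkene: -20.2 kcal/mol, 39%; this step's own class, 276 steps: +7.3 kcal/mol, 55%. Within 2 points of the median of this step's class: there lie eight of ten or more of its steps, and so much a next step of the class has to allow for; less far the less uphill that next step is.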